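In this step, which hydrogen crosses first? Here is the step as drawn: `Brc1ccc([NH2+:6][BH3-:9])cc1.C[N:5]=[CH2:2]>>Brc1ccc([NH:6][BH2:9])cc1.C[NH:5][CH3:2]`. The step drawn here, read from left to right, is a transfer of two hydrogens from an amine borane to an imine. Naming the molecules: partner A is `[BH3-:9][NH2+:6]c1ccc(Br)cc1`, which bears H6, N6, H9 and B9, and partner B is `[CH2:2]=[N:5]C`, which bears C2 and N5.

Now the drawing. H6 sits on N6, which also carries the formal plus charge and the aryl ring with bromine para to it. H9 sits on B9, which carries the formal minus charge. N5 carries a methyl group, and C2 is a methylene end double-bonded to N5. Two bonds form and two break: H6 has to go from N6 to N5 and H9 from B9 to C2, so H6-N6 and B9-H9 break while H6-N5 and H9-C2 form. C2-N5 drops to a single bond. Open questions: do both hydrogens move in the same stretch of the path, how far has each got at the saddle point, which partner gives electrons, and what does bending each partner cost?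

Geometry of the saddle point: the optimised structure has lengths of 1.14 Å for H6-N5 and 2.13 Å for H9-C2 and 1.52 Å for H6-N6 and 1.28 Å for B9-H9 at the transition state. The breaking bonds start out with H6-N6 measuring 1.05 Å at the reactant end of the path and B9-H9 measuring 1.22 Å. The forming bonds finish with H6-N5 measuring 1.02 Å at the product end of the path and H9-C2 measuring 1.11 Å.

By bond order is meant the Wiberg bond order in the IAO basis, by charge the IAO charge, at B3LYP-D3(BJ)/def2-SVP. Take H6: H6-N6 stands at 66% of its change in bond order at the transition state, and H6-N5 stands at 63% of its change in bond order. Take H9: B9-H9 stands at 13% of its change in bond order, and H9-C2 stands at 10% of its change in bond order. As for the sequence, along the path B9-H9 lags behind H6-N6, and along the path H9-C2 lags behind H6-N5. Where does the saddle point lie between the two ends? On average the four forming and breaking bonds stand at 38% of their change in bond order at the transition state, and the saddle point is early. The path runs in one stage.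

Which partner gives electrons? Partner B has given up 0.31 e of charge at the transition state, and partner A has taken up 0.31 e of charge at the transition state.

Now the cost of bending each partner into shape. The setting, unless another is named: electronic energy, M06-2X/def2-TZVP//B3LYP-D3(BJ)/def2-SVP, the gas phase, with a barrier measured from the complex of the two partners. The electronic distortion energy of partner A at B3LYP-D3(BJ)/def2-SVP in the gas phase, 51.0 kcal/mol, is larger than that of partner B, 2.7 kcal/mol. Against that stands an electronic interaction energy of -53.3 kcal/mol between the two distorted partners at the transition state at B3LYP-D3(BJ)/def2-SVP in the gas phase.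

How high is the climb? The calculation gives a barrier that comes to 19.0 kcal/mol above the complex of the two partners, in electronic energy at M06-2X/def2-TZVP//B3LYP-D3(BJ)/def2-SVP in the gas phase. And where does the step end? It closes with a reaction energy that comes to -29.5 kcal/mol between the minima at the two ends of the path, in electronic energy at M06-2X/def2-TZVP//B3LYP-D3(BJ)/def2-SVP in the gas phase.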